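I make molecules, so I read the drawing before anything else, and that is where the forecaster began. It could see the two structures, the bonds marked as changing, the level, the medium and what was asked. It could see no computed number.

The step on the page is `CC(C)[C:5]1=[CH:2][C@@:3](C)([C:9](C)=O)[CH:6]=[CH:1]1>>CC(C)[C:5]1=[CH:1][C@H:6]([C:9](C)=O)[C:3](C)=[CH:2]1`.

The ring has five carbons: C3, C2, C5, C1 and C6. On the left, C3 is a quaternary carbon. It carries a methyl group and the acetyl group, whose carbonyl carbon is C9. C5 carries an isopropyl group. The ring holds two double bonds, one between C5 and C2 and one between C6 and C1, and C3 is joined to C2 and to C6. On the right, C9 sits on C6, which now bears a hydrogen and is the one saturated ring carbon. C3 keeps its methyl group and has become part of a double bond. So C9-C3 breaks and C9-C6 forms, and the acetyl group ends up on the neighbouring ring carbon. The double bonds shift as well: C3-C2 and C1-C5 rise to double bonds, while C6-C1 and C5-C2 drop to single bonds.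

The step drawn here, read from left to right, is a [1,5]-sigmatropic shift of an acyl group around a cyclopentadiene ring.

The forecaster reasoned that an acyl group should be a good migrator, because its carbonyl pi system could interact with the ring orbital developing on the way. It thought the ring would have to pucker for the shift, and that this would keep the barrier from vanishing. The forecaster judged that these two influences would fix the height of the climb. It expected C9 to sit roughly evenly bridged between C3 and C6. The partial bond to C3 should be a little shorter than the partial bond to C6. The forecaster concluded that the transition state would be central, with the geometry about midway.

Now to the computed path. The path has a single stage, and the saddle point on it carries a single imaginary frequency of 538i cm-1.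

Take the bond that has to go. The acetyl group starts out with C9-C3 measuring 1.55 Å at the reactant end of the path, and the calculation then has C9-C3 measuring 1.97 Å at the transition state. The forecast of 2.05 Å for C9-C3 came out 0.08 Å too long, which counts as a hit.

Next, the new bond on C6. The acetyl group ends up with C9-C6 measuring 1.54 Å at the product end of the path, and the computed contact on the way there is C9-C6 measuring 1.95 Å at the transition state. The forecast of 2.15 Å for C9-C6 came out 0.20 Å too long. Set side by side, C9-C6 at the transition state, 1.95 Å, and C9-C3, 1.97 Å, are about the same.

To read how far the bonds have come, note that charges are IAO charges and bond orders are Wiberg bond orders in the IAO basis, at B3LYP-D3(BJ)/def2-SVP. The two bonds to the acetyl carbon stand at a bond order of 0.40 for C9-C6 at the transition state and a bond order of 0.39 for C9-C3. The ring answers with a bond order of 1.33 for C3-C2 and a bond order of 1.38 for C1-C5. The other ring bonds show a bond order of 1.37 for C6-C1 and a bond order of 1.42 for C5-C2.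

Charges belong here too. The path starts with C9 with a charge of 0.39 e at the reactant end of the path, C3 with a charge of -0.02 e and C6 with a charge of -0.16 e. It reaches the saddle point with C9 with a charge of 0.39 e at the transition state, C3 with a charge of -0.01 e and C6 with a charge of -0.16 e.

Of the stretching of the two forming and breaking bonds in the imaginary mode, C9-C6 makes up 51%. C9-C6 has covered 41% of the way to its product bond order at the transition state, and C9-C3 has covered 58% of the way to its product bond order. On average the two forming and breaking bonds stand at 50% of their change in bond order, with a synchronicity of 0.82 at the transition state. The blind forecast that the transition state would be central holds: the saddle point is central.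

What remains is the energy of the step. For these numbers, the level is ωB97M-V/def2-TZVP//B3LYP-D3(BJ)/def2-SVP in the gas phase and the energies are given in electronic energy with zero-point energy, unless something else is named; a barrier is counted from the minimum at the reactant end of the path. Product set against reactant, the calculation places the step at a reaction energy of -2.1 kcal/mol in electronic energy with zero-point energy between the minima at the two ends of the path at ωB97M-V/def2-TZVP//B3LYP-D3(BJ)/def2-SVP in the gas phase.

How far does the surrounding medium move the climb? Going from the gas phase to the SMD (solvation model based on density) continuum model of acetonitrile at B3LYP-D3(BJ)/def2-SVP, in electronic energy, lowers the barrier, counted from the reactant at its lowest located minimum, by 1.1 kcal/mol. Going from the gas phase to the SMD (solvation model based on density) continuum model of toluene at B3LYP-D3(BJ)/def2-SVP, in electronic energy, moves the barrier, counted from the reactant at its lowest located minimum, by 0.3 kcal/mol, which counts as about the same.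

Now the climb itself. On the geometries optimised at B3LYP-D3(BJ)/def2-SVP, the saddle point's and those of the minima on both sides, the barrier in electronic energy with zero-point energy above the minimum at the reactant end of the path in the gas phase comes to 21.5 kcal/mol at B3LYP-D3(BJ)/def2-SVP, 22.0 kcal/mol at B3LYP-D3(BJ)/6-31G(d), 21.5 kcal/mol at PBE0-D3(BJ)/def2-TZVP, 24.0 kcal/mol at ωB97X-D/def2-SVP and 25.5 kcal/mol at ωB97M-V/def2-TZVP. The blind forecast of 28.0 kcal/mol for the barrier in electronic energy with zero-point energy above the minimum at the reactant end of the path at ωB97M-V/def2-TZVP//B3LYP-D3(BJ)/def2-SVP in the gas phase came out 2.5 kcal/mol too high.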